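`N#C[C@@H:6]1[CH:1]=[C:3](C(F)(F)F)[O:4]1`

How far does the group on C6 move the barrier of this ring opening? Cyano member first, as drawn: `N#C[C@@H:6]1[CH:1]=[C:3](C(F)(F)F)[O:4]1>>N#C/[CH:6]=[CH:1]/[C:3](C(F)(F)F)=[O:4]`. Reading the labels in `N#C[C@@H:6]1[CH:1]=[C:3](C(F)(F)F)[O:4]1`: the ring runs O4, C3, C1, C6 and back to O4, the trifluoromethyl group sits on C3, the cyano group sits on C6, and the ring's double bond is C3-C1. One bond breaks, O4-C6. The remaining bonds rearrange along the chain: C3-C1 drops to a single bond, C1-C6 rises to a double bond, O4-C3 rises to a double bond. That leaves the open chain `N#C/C=C/C(=O)C(F)(F)F`.

The partner is `FC(F)(F)[C:3]1=[CH:1][C@@H:6](C2CC2)[O:4]1`, opening to `[O:4]=[C:3](/[CH:1]=[CH:6]/C1CC1)C(F)(F)F`. Same ring, same trifluoromethyl group on C3, same bond changes; the one thing swapped is the group on C6, now a cyclopropyl group. Note for later: the change sits directly on a reacting atom, as C6 is the carbon that loses its bond to O4. Its ring neighbour C1 carries a hydrogen in both members.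

Two things to settle. How high is the barrier in each member? And at the saddle point, how far has the breaking bond got in each?

Energies first. The setting, unless another is named: electronic energy, ωB97M-V/def2-TZVP//B3LYP-D3(BJ)/def2-SVP, the gas phase; a barrier is measured from the reactant at its lowest located minimum. For the barrier itself, from the cyclopropyl member to the cyano member the barrier in electronic energy above the reactant at its lowest located minimum at ωB97M-V/def2-TZVP//B3LYP-D3(BJ)/def2-SVP in the gas phase goes up by 6.1 kcal/mol, from 20.4 kcal/mol to 26.5 kcal/mol.

Now the saddle points, one member beside the other. Bond orders are Wiberg bond orders in the IAO basis, at B3LYP-D3(BJ)/def2-SVP. The bond to look at is the one on the swapped carbon, O4-C6, the bond the drawing has breaking. How much of its change in bond order is done when the path crosses the saddle point? The share of its change in bond order that O4-C6 has made at the transition state of the cyano member, 44%, is smaller than that at the transition state of the cyclopropyl member, 50%. For the position of each saddle point on the path, the transition state is central in both members.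

Then the end of the step, the two open chains. The reaction energy in electronic energy between the reactant and the product, each at its lowest located minimum at ωB97M-V/def2-TZVP//B3LYP-D3(BJ)/def2-SVP in the gas phase for the cyclopropyl member, -26.4 kcal/mol, is higher than that for the cyano member, -28.2 kcal/mol.

One last comparison of the two barriers, for my own later check: the barrier in electronic energy above the reactant at its lowest located minimum at B3LYP-D3(BJ)/def2-SVP in the gas phase for the cyclopropyl member, 17.5 kcal/mol, is lower than that for the cyano member, 21.9 kcal/mol.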